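`C/[N+:5]([CH2-:1])=[CH:8]/C.C1CC1[C:2]#[CH:6]`

Notes to self on this one. Start with the ring: C1, N5, C8, C6 and C2, five atoms, and the bonds to watch lie in it. The step as drawn is `C/[N+:5]([CH2-:1])=[CH:8]/C.C1CC1[C:2]#[CH:6]>>C[N:5]1[CH2:1][C:2](C2CC2)=[CH:6][C@H:8]1C`. As drawn, from left to right, this step is a 1,3-dipolar cycloaddition of an azomethine ylide to an alkyne.

Left partner, `C/[N+:5]([CH2-:1])=[CH:8]/C`: N5 carries a methyl group and the formal plus charge. It is joined to C1, a methylene end with the formal minus charge, and by a drawn double bond to C8, which bears a methyl group of its own. Right partner, `C1CC1[C:2]#[CH:6]`: C2 and C6 are joined by a drawn triple bond, C2 carries the cyclopropyl group and C6 carries a hydrogen.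

Now read across the arrow. Two bonds form, C8-C6 and C1-C2. C8-N5 drops to a single bond. C6-C2 is drawn triple on the left and double on the right. C1 and C8 both stay on N5, so N5 ends up neutral with its methyl group still in place. C8 is a stereocentre in the drawn product. The cyclopropyl group on C2 and the methyl group on C8 take no part in the drawn bond changes.

The drawing leaves three things open: the height of the barrier, the place of the transition state, and the sequence in which the two new bonds change.

For the energies, unless the sentence names something else, read every energy as electronic energy at B3LYP-D3(BJ)/def2-SVP in the gas phase and every barrier as measured from the complex of the two partners. For the bonds, the bond orders are of Wiberg's kind, in the IAO basis and the charges are IAO charges.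

Look at the gaps from C8 to C6 and from C1 to C2: the point at 3% of the stretch of the path in which the bonds change has an electronic energy at B3LYP-D3(BJ)/def2-SVP in the gas phase of 2.9 kcal/mol above the complex of the two partners, with 2.77 Å for C8-C6 (bond order 0.07), 2.81 Å for C1-C2 (0.07).

Where does the transition state lie? The transition state comes at 29% of the stretch of the path in which the bonds change.

How high is it? The calculation has a 5.6 kcal/mol barrier in electronic energy above the complex of the two partners at B3LYP-D3(BJ)/def2-SVP in the gas phase. Beside it stands a 7.0 kcal/mol barrier in electronic energy above the complex of the two partners at ωB97M-V/def2-TZVP//B3LYP-D3(BJ)/def2-SVP in the gas phase.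

How far have C8-C6 and C1-C2 come at that saddle point? The two forming bonds have made 21% of their change in bond order at the transition state, on average: by that measure (under 40% early, over 60% late) it is early; where it lies on the way, in per cent of the stretch, is another measure.

Which of the two has come further there? C8-C6 and C1-C2 are about equally far along at the transition state.

And along the whole path, do these two bonds change together or one after the other? Along the path C8-C6 and C1-C2 change together. The path has a single stage.

Now C8-C6 and C1-C2 once more: the point at 99% of the stretch of the path in which the bonds change has an electronic energy at B3LYP-D3(BJ)/def2-SVP in the gas phase of 60.3 kcal/mol below the complex of the two partners, with 1.62 Å for C8-C6 (bond order 0.95), 1.59 Å for C1-C2 (0.95).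

And the path goes on beyond the point at 99% of that stretch: the energy there is still 17.5 kcal/mol above the minimum at the product end of the path. The step has a reaction energy that comes to -77.8 kcal/mol in electronic energy between the minima at the two ends of the path at B3LYP-D3(BJ)/def2-SVP in the gas phase.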